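As drawn in `C[C@:2]12NC[N@H+:4]1[CH-:9]2>>C[C:2]1=[CH:9][NH:4]CN1`, a methyl group sits on C2, N4 bears a hydrogen and the formal positive charge, and C9, bonded to N4, bears a hydrogen and the formal negative charge. What changes in this step is this: a carbon-nitrogen bond breaks and a carbon-carbon single bond becomes a double bond; the class of this step holds steps that start from one molecule, taken from a public data set and computed anew, that share one pattern of such changes with it. The sorting looks at the changing bonds and at which of them share an atom, at nothing beyond in the molecule; the members hold up to 10 non-hydrogen atoms. The reactant is a bicycle, neutral overall. C2, N4 and C9 are bonded to one another in a three-membered ring. C2 and N4 also belong to a four-membered ring, closed through an unlabelled nitrogen on C2, which carries a hydrogen, and a methylene carbon on N4, and the bond N4-C2 is common to both rings. C2 has four neighbours other than hydrogen: the methyl carbon, the unlabelled nitrogen, N4 and C9. The drawing fixes the configuration at C2 and at N4. The bond N4-C2 breaks, and the two rings give way to one five-membered ring of C2, C9, N4, the methylene carbon and the unlabelled nitrogen. C2-C9 rises to a double bond in that ring. C2 now bears the methyl group, the unlabelled nitrogen and the double bond to C9. N4, now neutral, links C9 to the methylene carbon and bears one hydrogen, and C9, also neutral, bears one hydrogen beside its double bond. Measured from the minimum at the reactant end of the path, the two barriers share one level, B3LYP-D3(BJ)/def2-SVP, which also gave geometries and harmonic frequencies; the gas counts as ideal, 1 atm, 298.15 K; in this class one molecule passes through the saddle point. Zero-point energy, thermal enthalpy and entropy all change on the way up; the first two changes, and minus the temperature times the third, make the electronic barrier a free energy of activation. In electronic energy the barrier is 5.8 kcal/mol, in free energy 4.5 kcal/mol: this step's correction comes to -1.3 kcal/mol. -0.1 kcal/mol is the entropy term by itself: translation and nearly all rotation of the single molecule carry through to the saddle point unchanged. 74 steps counted for the class: a median correction of -1.0 kcal/mol, four in five between -1.6 kcal/mol and -0.5 kcal/mol; this step's correction lies inside that range. The rule to carry over: electronic barrier less 1.0 kcal/mol gives the barrier in free energy, within 0.6 kcal/mol for at least four in five counted steps. Applied here the rule yields 4.8 kcal/mol, the calculation 4.5 kcal/mol; that leaves 0.3 kcal/mol, which is inside the margin.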